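`C[Se@:3](=[O:1])[C:9](C)(C)[CH2:8]C1CCC1`

Se3 carries a methyl group and the oxygen O1, and its remaining bond runs to C9. C9 bears two methyl groups. Its neighbour C8 bears H8, a second hydrogen and a cyclobutyl ring. The whole step is drawn as `C[Se@:3](=[O:1])[C:9](C)(C)[CH2:8]C1CCC1>>C[Se:3][OH:1].C[C:9](C)=[CH:8]C1CCC1`. The step drawn here, read from left to right, is a selenoxide syn elimination. The H8-O1 bond forms, the H8-C8 and C9-Se3 bonds break, Se3-O1 drops to a single bond, and C8-C9 rises to a double bond.

What would such a step cost, judged from the structures alone? The forecaster pictured the oxygen swinging over to H8 in a single cyclic transition state. The forecaster judged the carbon-selenium bond at tertiary C9 to be long and weak. The two methyl groups on C9 should stabilize the incipient double bond. The forecaster reasoned that a soft selenium centre would ease the step. And what of the balance between the two sides? The forecaster argued that the weak selenium-carbon bond and the strong oxygen-hydrogen bond would decide it. The trisubstituted alkene should add further stabilization, and the forecaster concluded that the fragmentation would run downhill.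

Before any height can be weighed, its terms have to be fixed. The setting, unless another is named: electronic energy, ωB97M-V/def2-TZVP//B3LYP-D3(BJ)/def2-SVP, the gas phase, with a barrier measured from the reactant at its lowest located minimum.

How high is the saddle point on those terms? The calculation finds a 25.3 kcal/mol barrier above the reactant at its lowest located minimum, in electronic energy at ωB97M-V/def2-TZVP//B3LYP-D3(BJ)/def2-SVP in the gas phase. As to the climb, the blind forecast of 18.0 kcal/mol for the barrier in electronic energy above the reactant at its lowest located minimum at ωB97M-V/def2-TZVP//B3LYP-D3(BJ)/def2-SVP in the gas phase proved 7.3 kcal/mol too low.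

Does the starting point of the count matter? The path has its own minimum at the reactant end, and that start yields a 23.0 kcal/mol barrier above the minimum at the reactant end of the path, in electronic energy at ωB97M-V/def2-TZVP//B3LYP-D3(BJ)/def2-SVP in the gas phase.

How much rests on the level of theory? One set of structures, the saddle point and the minima on both sides as optimised at B3LYP-D3(BJ)/def2-SVP, gives a barrier in electronic energy above the reactant at its lowest located minimum in the gas phase of 17.2 kcal/mol at B3LYP-D3(BJ)/def2-SVP, 19.2 kcal/mol at B3LYP-D3(BJ)/6-31G(d), 21.1 kcal/mol at PBE0-D3(BJ)/def2-TZVP, 24.9 kcal/mol at ωB97X-D/def2-TZVP and 25.3 kcal/mol at ωB97M-V/def2-TZVP. Each of these levels can then be set against the level of the geometry. Going from B3LYP-D3(BJ)/def2-SVP to B3LYP-D3(BJ)/6-31G(d)//B3LYP-D3(BJ)/def2-SVP, in electronic energy in the gas phase, raises the barrier, counted from the reactant at its lowest located minimum, by 2.0 kcal/mol. Next, going from B3LYP-D3(BJ)/def2-SVP to PBE0-D3(BJ)/def2-TZVP//B3LYP-D3(BJ)/def2-SVP, in electronic energy in the gas phase, raises the barrier, counted from the reactant at its lowest located minimum, by 3.9 kcal/mol. Then, going from B3LYP-D3(BJ)/def2-SVP to ωB97X-D/def2-TZVP//B3LYP-D3(BJ)/def2-SVP, in electronic energy in the gas phase, raises the barrier, counted from the reactant at its lowest located minimum, by 7.7 kcal/mol.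

What happens once a continuum surrounds the molecule? At B3LYP-D3(BJ)/def2-SVP, in electronic energy, a conductor-like polarizable continuum model of acetonitrile in place of the gas phase raises the barrier, counted from the reactant at its lowest located minimum, by 2.2 kcal/mol. With the second model, at B3LYP-D3(BJ)/def2-SVP, in electronic energy, the SMD (solvation model based on density) continuum model of acetonitrile in place of the gas phase raises the barrier, counted from the reactant at its lowest located minimum, by 1.7 kcal/mol. The other medium comes next. At B3LYP-D3(BJ)/def2-SVP, in electronic energy, a conductor-like polarizable continuum model of toluene in place of the gas phase raises the barrier, counted from the reactant at its lowest located minimum, by 1.2 kcal/mol. Finally, at B3LYP-D3(BJ)/def2-SVP, in electronic energy, the SMD (solvation model based on density) continuum model of toluene in place of the gas phase moves the barrier, counted from the reactant at its lowest located minimum, by 0.7 kcal/mol: the two values count as about the same.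

Where does the step lead? The path ends with a -8.6 kcal/mol reaction energy between the minima at the two ends of the path, in electronic energy at ωB97M-V/def2-TZVP//B3LYP-D3(BJ)/def2-SVP in the gas phase. The geometry's own level shows a -11.8 kcal/mol reaction energy between the minima at the two ends of the path, in electronic energy at B3LYP-D3(BJ)/def2-SVP in the gas phase. The separate molecules show a 1.3 kcal/mol reaction energy between the separate, relaxed molecules of the two sides, in electronic energy at ωB97M-V/def2-TZVP//B3LYP-D3(BJ)/def2-SVP in the gas phase. The blind forecast of -10.0 kcal/mol for the reaction energy in electronic energy between the separate, relaxed molecules of the two sides at ωB97M-V/def2-TZVP//B3LYP-D3(BJ)/def2-SVP in the gas phase proved 11.3 kcal/mol too low.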